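Start with the groups in `C=[C:8]1C[CH:7]=[C:6](N)[N:9]1O>>C=[C:8]1C[CH:7]1/[C:6](N)=[N:9]/O`: C6 carries an amino group and a double bond to C7, N9 carries a hydroxyl group and is bonded to C6 and C8, C8 carries an exocyclic methylene group, and C7 carries one hydrogen. Its class: steps of two public data sets, computed anew, in which bonds between the same elements form, break and change their order in the same pattern.

The reactant, `C=[C:8]1C[CH:7]=[C:6](N)[N:9]1O`, is a five-membered ring with one nitrogen and four carbons. Going round it: N9, C6, C7, an unlabelled ring methylene carbon, C8, and back to N9. The C6-C7 double bond lies inside the ring and the double bond to the methylene group lies outside it, on C8. Neutral molecule, no formal charges drawn on either side of the arrow.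

Four bonds change between labelled atoms. C8-C7 forms. N9-C8 breaks, and that opens the five-membered ring at nitrogen. C6-C7 drops to a single bond. N9-C6 rises to a double bond. At the saddle point the reacting atoms C6, C7, C8 and N9 form a ring of four atoms. Note for later: the unlabelled ring carbon keeps its bonds to C7 and C8, the exocyclic double bond stays as drawn, and no hydrogen changes its place.

The product, `C=[C:8]1C[CH:7]1/[C:6](N)=[N:9]/O`, has a new three-membered carbocycle made of C7, C8 and the unlabelled carbon. C8 now has no bond to nitrogen, and C7 bears C6 outside that ring. C6 bears the amino group and a double bond to N9, which has the hydroxyl group as its one other substituent.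

Both barriers are electronic energies in the gas phase, counted from the minimum at the reactant end of the path, on geometries from B3LYP-D3(BJ)/def2-SVP. This step's barrier reads 68.4 kcal/mol at B3LYP/def2-SVP and 69.2 kcal/mol at B3LYP-D3(BJ)/def2-SVP, a move by +0.8 kcal/mol. Its class, 196 steps computed alike, has a median of -0.1 kcal/mol for that change, with eight of ten from -1.3 kcal/mol to +0.7 kcal/mol: this step lies over the upper end of that span. Between B3LYP/def2-SVP and B3LYP-D3(BJ)/def2-SVP the class's median move is small, -0.1 kcal/mol: on a next step of this class computed alike it is the allowance that counts: 1.2 kcal/mol around the barrier at B3LYP/def2-SVP with the median added, as in eight of ten or more of these steps. On this step itself 68.4 kcal/mol with the median added gives 68.3 kcal/mol, 0.9 kcal/mol from the 69.2 kcal/mol at B3LYP-D3(BJ)/def2-SVP: within that allowance; that allowance is the span's longer side: a step can lie beyond the nearer end of the span and within the allowance; taken as it is, the barrier at B3LYP/def2-SVP misses that at B3LYP-D3(BJ)/def2-SVP by 0.8 kcal/mol; this step is one of the 196 steps counted.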